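Which bonds change in `FC(F)(F)[C:6](=[S:8])[O:9][c:2]1ccccc1>>FC(F)(F)[C:6]([S:8][c:2]1ccccc1)=[O:9]`, and how high is the barrier of this step?

C2-S8 has to be made and C2-O9 has to be broken. As drawn, from left to right, this step is a 1,3 shift of an aryl group from oxygen to sulfur in O-aryl thiono compounds.

The reactant is built around C6, a carbon with three substituents: a trifluoromethyl group, S8 through a double bond, and O9 through a single bond. O9 is a bridging oxygen that joins C6 to C2. S8 is terminal in the reactant and bears C6 alone. C2 is a ring carbon of a phenyl group; it bears no hydrogen, and its neighbours in the ring are two carbons that each carry one hydrogen. The phenyl group has no substituent other than O9, and its ring counts six carbons and five hydrogens. The reacting atoms therefore form an open chain, C2, O9, C6, S8, with O9 and S8 both attached to C6. In the same step, O9-C6 rises to a double bond and C6-S8 drops to a single bond. The reactant and the product are both neutral, with no formal charge on any atom. The product is a thioester: S8 now bridges C6 and C2, and O9 is a terminal carbonyl oxygen on C6.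

The two barriers told here count from the reactant at its lowest located minimum; in this class one molecule passes through the saddle point; all at B3LYP-D3(BJ)/def2-SVP, geometries and harmonic frequencies too, as an ideal gas at 298.15 K and 1 atm. From electronic to Gibbs free energy a barrier adds three changes: zero-point energy, thermal enthalpy, and entropy times minus the temperature. For this step the calculation gives 44.0 kcal/mol in electronic energy and 42.6 kcal/mol in free energy: its correction is -1.4 kcal/mol. 253 steps of the class are counted: their median correction is -1.1 kcal/mol, and four of five run from -1.8 kcal/mol to -0.4 kcal/mol; this step's correction lies inside that range. On a further step of the class take 1.1 kcal/mol off the electronic barrier and keep a margin of 0.7 kcal/mol: that held in at least four of five counted steps. 44.0 kcal/mol less 1.1 kcal/mol leaves 42.9 kcal/mol; computed: 42.6 kcal/mol; the gap, 0.3 kcal/mol, lies inside the margin.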